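Notes to self, for when I come back to this.

`OC[CH:3]=[O:4].O=[NH:9]>>O=[N:9][O:4][CH2:3]CO` is the first reaction and `O[CH:12]=[O:1].C[C:10](N)=[CH2:5]>>C[C@:10]1(N)[O:1][C@@H:12](O)[CH2:5]1` is the second reaction. Do two barriers keep their order and their distance from each other on the way from electronic energy to free energy?

First reaction, the molecules. `OC[CH:3]=[O:4]` is glycolaldehyde: an aldehyde whose carbonyl carbon C3 carries one hydrogen and a hydroxymethyl group, with O4 the carbonyl oxygen. `O=[NH:9]` is nitroxyl, three atoms in all: N9 is doubly bonded to an unlabelled oxygen and carries H9. What happens is an addition of the nitrogen-hydrogen bond across the carbonyl group. O4-N9 forms and C3-H9 forms. N9-H9 breaks. C3-O4 drops to a single bond. That makes two bonds that form and one that breaks. C3, O4, N9 and H9 are the reacting atoms, and at the transition state they form a ring of four atoms. The nitrogen-oxygen double bond of nitroxyl is drawn double on both sides. The hydroxyl group and its methylene carbon carry no label and are drawn unchanged. The product `O=[N:9][O:4][CH2:3]CO` is an open chain, a nitrite ester. O4 is now the bridge between N9 and C3. C3 has become a methylene carbon that holds the former H9 beside the hydrogen it had at the start. The hydroxyl group sits free at the other end of the chain. New at the end: the nitrite ester group and one further hydrogen on C3. Gone: the aldehyde group.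

Second reaction, the molecules. `O[CH:12]=[O:1]` is formic acid: the carbonyl carbon C12 carries one hydrogen and a hydroxyl group, and O1 is the carbonyl oxygen. `C[C:10](N)=[CH2:5]` is propene with an amino group on its middle carbon: C10 bears the methyl group and the amino group and is doubly bonded to the methylene end C5. Here two double bonds add to each other. C5-C12 forms and C10-O1 forms. C10-C5 drops to a single bond. C12-O1 drops to a single bond. Two bonds form, and there is nothing among the changes that counts as a break. O1, C12, C5 and C10 are the reacting atoms, and at the transition state they form a ring of four atoms. The product `C[C@:10]1(N)[O:1][C@@H:12](O)[CH2:5]1` is an oxetane, a ring of one oxygen and three carbons. C10 holds the methyl group, the amino group, O1 and C5. C12 holds the hydroxyl group, one hydrogen, O1 and C5. Both C10 and C12 are drawn as stereocentres. New at the end: the ring. Gone: the carbon-carbon double bond and the carbonyl group of the acid.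

Side by side, read off the drawings. Alike: each reaction uses up a carbon-oxygen double bond, and in each the carbonyl oxygen ends singly bonded to an atom of the other molecule. In each, two bonds form. Different: the carbonyl carbon takes up a hydrogen in the first reaction and a carbon in the second reaction. The carbonyl group belongs to an aldehyde in one case and to a carboxylic acid in the other. The double bond of the partner molecule is kept in the first reaction and spent in the second reaction. One product is a chain, the other a ring. They share no molecule, and the drawings differ in much else. On the point picked out for the comparison, in the first reaction a hydrogen is among the atoms whose bonds form or break, in the second reaction none is; both start from two molecules and end as one.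

Now the energies.

Each barrier is counted from the separated molecules; all stand at ωB97M-V/def2-TZVP on geometries from B3LYP-D3(BJ)/def2-SVP in the gas phase.

The frequencies at B3LYP-D3(BJ)/def2-SVP give the zero-point and thermal terms; the temperature is 298.15 K.

From electronic energy to free energy, the first reaction's barrier in kcal/mol reads 32.1, 32.5 (zero-point energy added), 31.3 (enthalpy), 43.5 (free energy, harmonic, 1 atm), 41.7 (free energy, low modes after Grimme, 1 M).

The second reaction's barrier in kcal/mol: electronic energy 31.9; with zero-point energy 33.2; enthalpy 32.3; free energy (harmonic, 1 atm) 45.4; free energy (low modes after Grimme, 1 M) 43.6.

What does the zero-point energy do to each barrier? In the calculation, adding zero-point energy moves the first reaction's barrier by +0.4 kcal/mol and the second reaction's by +1.3 kcal/mol: the first reaction's step is the lower by 0.9 kcal/mol. And the step to free energy? Here going from enthalpy to free energy (harmonic, 1 atm) moves the first reaction's barrier by +12.2 kcal/mol and the second's by +13.1 kcal/mol: about the same step in both. Where does each zero-point step sit among reactions of its own kind? For the one with the hydrogen, among the 974 computed reactions from two molecules with a hydrogen among the atoms whose bonds form or break the zero-point step has a median of -0.7 kcal/mol and its first and last tenth at -3.1 kcal/mol and +1.7 kcal/mol: the first reaction's, +0.4 kcal/mol, lies between these two tenths. For the other, among the 328 computed reactions from two molecules with no hydrogen among the atoms whose bonds form or break the zero-point step has a median of +1.4 kcal/mol and its first and last tenth at +0.2 kcal/mol and +2.2 kcal/mol: the second reaction's, +1.3 kcal/mol, lies between these two tenths. Next, the standard state.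

Moving the standard state from 1 atm to 1 M lowers both free-energy barriers by 1.9 kcal/mol at 298.15 K (RT ln 24.46): in each reaction two molecules become one saddle point.

Back to the opening question: in electronic energy the two barriers lie within 1.0 kcal/mol of each other; in free energy (low modes after Grimme, 1 M) the second reaction's is the higher by 1.9 kcal/mol. As in 74 of 100 pairs of this kind, the reaction with a hydrogen among the atoms whose bonds form or break has the lower zero-point step.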